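Let us start with what is drawn. The diene `[CH2:1]=[CH:5]/[CH:7]=[CH:4]/N(C)C` carries a dimethylamino group on C4, and the chain runs from C4 through C7 and C5 to the methylene end C1. The partner `C[N:8]=[O:6]` has a methyl group on N8, and N8 is doubly bonded to O6. In the product `CN(C)[C@H:4]1[CH:7]=[CH:5][CH2:1][O:6][N:8]1C` a new bond C4-N8 forms and a new bond C1-O6 forms. C7-C5 rises to a double bond. C4-C7 drops to a single bond, C5-C1 drops to a single bond, and N8-O6 drops to a single bond. The reacting atoms form a ring of six at the transition state, and the arrangement is exo. In the product C4 bears both the amino nitrogen and the ring nitrogen N8.

What would one expect before any number? The forecaster reasoned that the amino group makes the diene a very nucleophilic partner. It reasoned that the nitroso group is a strongly electrophilic acceptor. The forecaster concluded that such a pairing should give a low barrier. For the reaction energy, the forecaster argued that two pi bonds are traded for strong new sigma bonds to heteroatoms. It thought that the weak nitrogen-oxygen single bond in the ring should hold the release of energy below that of an all-carbon cycloaddition.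

Now we need a convention: energies are given in electronic energy at ωB97M-V/def2-TZVP//B3LYP-D3(BJ)/def2-SVP in the gas phase, unless something else is named, and a barrier is counted from the separated molecules. For this saddle point we write on the board a barrier in electronic energy above the separated molecules at ωB97M-V/def2-TZVP//B3LYP-D3(BJ)/def2-SVP in the gas phase that comes to 22.4 kcal/mol. On the height of the climb, the blind forecast of 10.0 kcal/mol for the barrier in electronic energy above the separated molecules at ωB97M-V/def2-TZVP//B3LYP-D3(BJ)/def2-SVP in the gas phase was 12.4 kcal/mol too low. The blind forecast of -30.0 kcal/mol for the reaction energy in electronic energy between the separate, relaxed molecules of the two sides at ωB97M-V/def2-TZVP//B3LYP-D3(BJ)/def2-SVP in the gas phase was 0.4 kcal/mol too high, which counts as a hit.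

From where do we count? The two partners can form a complex, and from there the calculation finds a barrier in electronic energy above the complex of the two partners at ωB97M-V/def2-TZVP//B3LYP-D3(BJ)/def2-SVP in the gas phase that comes to 24.2 kcal/mol.

Next we keep the geometries and change the level: with the saddle point and the minima on both sides kept as optimised at B3LYP-D3(BJ)/def2-SVP, the barrier in electronic energy above the separated molecules in the gas phase comes to 13.3 kcal/mol at B3LYP-D3(BJ)/def2-SVP, 11.7 kcal/mol at B3LYP-D3(BJ)/6-31G(d), 17.5 kcal/mol at M06-2X/6-31G(d), 20.6 kcal/mol at ωB97X-D/6-311+G(d,p) and 22.4 kcal/mol at ωB97M-V/def2-TZVP. Against the level of the geometry itself, going from B3LYP-D3(BJ)/def2-SVP to B3LYP-D3(BJ)/6-31G(d)//B3LYP-D3(BJ)/def2-SVP, in electronic energy in the gas phase, lowers the barrier, counted from the separated molecules, by 1.6 kcal/mol. Then going from B3LYP-D3(BJ)/def2-SVP to M06-2X/6-31G(d)//B3LYP-D3(BJ)/def2-SVP, in electronic energy in the gas phase, raises the barrier, counted from the separated molecules, by 4.2 kcal/mol. With the range-separated functional, going from B3LYP-D3(BJ)/def2-SVP to ωB97X-D/6-311+G(d,p)//B3LYP-D3(BJ)/def2-SVP, in electronic energy in the gas phase, raises the barrier, counted from the separated molecules, by 7.3 kcal/mol.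

The medium comes at the end. For acetonitrile, going from the gas phase to the SMD (solvation model based on density) continuum model of acetonitrile at B3LYP-D3(BJ)/def2-SVP, in electronic energy, moves the barrier, counted from the separated molecules, by 0.2 kcal/mol, which counts as about the same. For toluene, going from the gas phase to the SMD (solvation model based on density) continuum model of toluene at B3LYP-D3(BJ)/def2-SVP, in electronic energy, moves the barrier, counted from the separated molecules, by 0.5 kcal/mol, which counts as about the same.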